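I start at the reactant end of the path, where every bond still stands as drawn. The reaction I have to follow is `C[C@@H:8]1[CH2:1][C:4](C(=O)C(F)(F)F)=[N:6]1>>C/[CH:8]=[N:6]/[C:4](C(=O)C(F)(F)F)=[CH2:1]`.

First the left side. The reactant is a four-membered ring. It holds three carbons and one nitrogen. C8 carries the methyl group and one hydrogen. C1 is the ring methylene, bonded to C8 and to C4. C4 carries the trifluoroacetyl group and has a double bond to N6. N6 is also bonded to C8, and that completes the ring.

Now the right side. The ring is gone and I have an open chain. The methyl group still sits on C8, and C8 now has a double bond to N6. C4 still carries the trifluoroacetyl group. C1 is now a terminal methylene with a double bond to C4. No hydrogen has moved between atoms.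

So I can list the changes. C1-C8 breaks. C1-C4 rises to a double bond. N6-C8 rises to a double bond. C4-N6 drops to a single bond. That makes one bond that breaks and three that change their order.

As drawn, from left to right, this step is a four-electron ring opening of a 1-azetine.

I commit to C1-C8 as the bond to watch. It is the one bond that breaks. Before I walk the path, I fix my conventions. For the energies, energies are given in electronic energy at B3LYP-D3(BJ)/def2-SVP in the gas phase, unless something else is named, and a barrier is counted from the minimum at the reactant end of the path. For the bonds, charges are IAO charges and bond orders are Wiberg bond orders in the IAO basis.

I look at C1-C8 on the climb. 24% into the stretch of the path in which the bonds change, the electronic energy at B3LYP-D3(BJ)/def2-SVP in the gas phase stands at 26.1 kcal/mol above the minimum at the reactant end of the path; C1-C8 is 1.96 Å long (bond order 0.77).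

Where does the transition state lie? The transition state comes at 39% of the stretch of the path in which the bonds change. Judged by how far the bond changes have come, the transition state is central.

How high does it stand? The calculation gives a 30.1 kcal/mol barrier in electronic energy above the minimum at the reactant end of the path at B3LYP-D3(BJ)/def2-SVP in the gas phase. Beside it stands a 32.9 kcal/mol barrier in electronic energy above the minimum at the reactant end of the path at ωB97M-V/def2-TZVP//B3LYP-D3(BJ)/def2-SVP in the gas phase.

At what point does C1-C8 reach the middle of its change? C1-C8 reaches half of its change at 42% of the stretch of the path in which the bonds change.

How many stages does the path have? The path has a single stage.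

I go on past the saddle point and return to C1-C8. 74% into the stretch of the path in which the bonds change, the electronic energy at B3LYP-D3(BJ)/def2-SVP in the gas phase stands at 17.3 kcal/mol above the minimum at the reactant end of the path; C1-C8 is 2.39 Å long (bond order 0.18).

At 74% of that stretch the path is not yet at its end: the energy there lies 27.0 kcal/mol above the minimum at the product end of the path. The calculation gives a -9.7 kcal/mol reaction energy in electronic energy between the minima at the two ends of the path at B3LYP-D3(BJ)/def2-SVP in the gas phase.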